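How far apart do the two barriers of one saddle point lie for a step like this one, and what margin do I keep on a further step of the same sort?

Start with the groups at the reacting atoms, in the reaction as drawn: `O=[CH:3][CH2:8]O.C[CH:7](C)O>>C[C:7](C)(O)[CH:3]=O.O[CH3:8]`. A carbon-carbon bond forms, a carbon-hydrogen bond forms, a carbon-carbon bond breaks and a carbon-hydrogen bond breaks: this pattern the step shares with the other members of its class, steps that start from two molecules, all from a public data set, all recomputed at one level. For the class it counts which bonds change and which of them share an atom, nothing else in the molecules; no member has more than 10 non-hydrogen atoms.

The first molecule, `O=[CH:3][CH2:8]O`, is glycolaldehyde. Its C3 is the aldehyde carbon, with a double bond to oxygen and one hydrogen of its own. Next to C3 stands C8, a methylene carbon that bears a hydroxyl group. The second molecule, `C[CH:7](C)O`, is isopropanol. Its C7 is the central carbon of the chain, and it bears two methyl groups, a hydroxyl group and the hydrogen H7.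

Four bonds change. C8-C3 and C7-H7 break, and C7-C3 and H7-C8 form. The reacting atoms at the saddle point, C3, C8, H7 and C7, make up a ring of four atoms. What is new in the products lies at two carbons. In `C[C:7](C)(O)[CH:3]=O`, C7 now bears the aldehyde carbon C3 in the place that H7 held. The other product, `O[CH3:8]`, is methanol, and its C8 now bears the former H7 as its third hydrogen.

Both barriers count from the separated molecules, at B3LYP-D3(BJ)/def2-SVP, with geometries and harmonic frequencies of that level, as ideal gases at 298.15 K and 1 atm each; in this class two molecules meet at the saddle point. To the electronic barrier are added the changes in zero-point energy and thermal enthalpy and the entropy term, which is minus the temperature times the change in entropy. This step's barrier goes from 68.7 kcal/mol in electronic energy to 79.5 kcal/mol in free energy: by +10.8 kcal/mol. The entropy term alone comes to +12.3 kcal/mol: at the saddle point two molecules move as one unit, and free motion has turned into vibration. +9.8 kcal/mol is the median correction over 85 of the class's steps, and +8.4 kcal/mol to +11.1 kcal/mol holds four in five of them; the step told here lies inside that range. The rule to carry over: electronic barrier plus 9.8 kcal/mol gives the barrier in free energy, within 1.4 kcal/mol for at least four in five counted steps. 68.7 kcal/mol plus 9.8 kcal/mol makes 78.5 kcal/mol; computed: 79.5 kcal/mol; the gap, 1.0 kcal/mol, lies inside the margin. With the geometries unchanged, a better level, ωB97M-V/def2-TZVP, gives this step an electronic barrier of 76.1 kcal/mol.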